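`C=[CH:6][C:9](O)=[N+:5]=[C-:3]C`

Five atoms carry this step: C3, N5, C9, C6 and the hydrogen H6, and at the saddle point they close into a ring of five. The reactant is `C=[CH:6][C:9](O)=[N+:5]=[C-:3]C`. C3 is the carbon drawn with the negative charge, N5 next to it is drawn with the positive charge, C9 bears the hydroxyl group, and C6 is the vinyl carbon that holds H6. The product is `C=[C:6]=[C:9](O)/[N:5]=[CH:3]/C`.

Reading the two drawings side by side gives the bond changes. H6 leaves C6 and lands on C3: C6-H6 breaks, C3-H6 forms. C9-C6 is drawn single in the reactant and rises to a double bond in the product, so C6 ends up as the middle carbon of an allene. C9-N5 is drawn double in the reactant and drops to a single bond. The formal charges on N5 and C3 are gone in the product, and C3 now sits in an imine with its methyl group and the former H6. Nothing else in the skeleton moves; it is a hydrogen shift along a chain of four heavy atoms.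

Note to self on how the energies are set up: the saddle point and the minima on both sides were optimised at B3LYP-D3(BJ)/def2-SVP, and every other level is a single point on those geometries. Convention for everything below: energies are given in electronic energy at B3LYP-D3(BJ)/def2-SVP in the gas phase, unless something else is named, and a barrier is counted from the minimum at the reactant end of the path.

Questions to keep apart. How much does the barrier move when the level is changed on these fixed geometries? Which way does each change go? And where does the reaction energy land at each level?

Shifts, taking the levels one at a time. Leaving out the dispersion term and keeping the basis set: in electronic energy in the gas phase, the change from B3LYP-D3(BJ)/def2-SVP to B3LYP/def2-SVP//B3LYP-D3(BJ)/def2-SVP moves the barrier, counted from the minimum at the reactant end of the path, by 0.7 kcal/mol, which counts as about the same. Next level: in electronic energy in the gas phase, the change from B3LYP-D3(BJ)/def2-SVP to M06-2X/def2-TZVP//B3LYP-D3(BJ)/def2-SVP raises the barrier, counted from the minimum at the reactant end of the path, by 1.5 kcal/mol. The remaining one: in electronic energy in the gas phase, the change from B3LYP-D3(BJ)/def2-SVP to ωB97M-V/def2-TZVP//B3LYP-D3(BJ)/def2-SVP lowers the barrier, counted from the minimum at the reactant end of the path, by 2.5 kcal/mol.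

Now the barriers themselves, same order of levels: with the saddle point and the minima on both sides kept as optimised at B3LYP-D3(BJ)/def2-SVP, the barrier in electronic energy above the minimum at the reactant end of the path in the gas phase comes to 31.6 kcal/mol at B3LYP-D3(BJ)/def2-SVP, 32.2 kcal/mol at B3LYP/def2-SVP, 33.1 kcal/mol at M06-2X/def2-TZVP and 29.0 kcal/mol at ωB97M-V/def2-TZVP.

Reaction energies get their own paragraph, same order again. At the geometry's own level the calculation gives a reaction energy of -8.1 kcal/mol in electronic energy between the minima at the two ends of the path at B3LYP-D3(BJ)/def2-SVP in the gas phase. Next the calculation gives a reaction energy of -8.1 kcal/mol in electronic energy between the minima at the two ends of the path at B3LYP/def2-SVP//B3LYP-D3(BJ)/def2-SVP in the gas phase. Then comes a reaction energy of -12.4 kcal/mol in electronic energy between the minima at the two ends of the path at M06-2X/def2-TZVP//B3LYP-D3(BJ)/def2-SVP in the gas phase. The remaining level gives a reaction energy of -14.1 kcal/mol in electronic energy between the minima at the two ends of the path at ωB97M-V/def2-TZVP//B3LYP-D3(BJ)/def2-SVP in the gas phase.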